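Barrier notes, for later me: one saddle point, several honest numbers. Start with the drawing: `C/[CH:9]=[CH:2]/[CH2:1][O:6]/[CH:8]=[CH:4]/c1cccc(F)c1>>C[C@@H:9]([CH:2]=[CH2:1])[C@H:4](c1cccc(F)c1)[CH:8]=[O:6]`. C9 carries the methyl group and is double-bonded to C2. C2 is bonded to the methylene carbon C1, and C1 holds O6. On the other side of O6 sits C8, double-bonded to C4, and C4 carries the fluorophenyl ring, with the fluorine meta to the point of attachment. So the methyl group stands on one end of the chain of reacting atoms and the aryl ring on the other, and these two carbons are the ones that meet.

Reading across the arrow, C4-C9 forms and O6-C1 breaks. C8-O6 rises to a double bond, and so does C1-C2. C4-C8 drops to a single bond, and so does C2-C9. The step drawn here, read from left to right, is a Claisen-type [3,3]-sigmatropic rearrangement of an allyl vinyl or allyl aryl ether, sulfide or amine. The reacting atoms form a ring of six at the transition state, in a boat shape.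

Open questions for this step: how high is the barrier, from which zero is it counted, what happens to the number when the same structures go to other levels, and does a continuum medium move it?

A convention for these notes: unless something else is named, an energy here is an electronic energy at ωB97M-V/def2-TZVP on geometries from B3LYP-D3(BJ)/def2-SVP in the gas phase and a barrier is counted from the reactant at its lowest located minimum. For this step the calculation arrives at a barrier of 34.0 kcal/mol at ωB97M-V/def2-TZVP//B3LYP-D3(BJ)/def2-SVP in the gas phase, in electronic energy, above the reactant at its lowest located minimum.

Now the zero. The end of the path offers a starting point of its own. From there the saddle point has a barrier of 33.7 kcal/mol at ωB97M-V/def2-TZVP//B3LYP-D3(BJ)/def2-SVP in the gas phase, in electronic energy, above the minimum at the reactant end of the path.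

Next, the level, with the structures kept. One set of structures, the saddle point and the minima on both sides as optimised at B3LYP-D3(BJ)/def2-SVP, gives a barrier in electronic energy above the reactant at its lowest located minimum in the gas phase of 27.0 kcal/mol at B3LYP-D3(BJ)/def2-SVP, 25.4 kcal/mol at B3LYP-D3(BJ)/6-31G(d), 35.9 kcal/mol at M06-2X/def2-TZVP, 31.5 kcal/mol at ωB97X-D/6-311+G(d,p) and 34.0 kcal/mol at ωB97M-V/def2-TZVP. Now each shift, one at a time. Keeping the functional and changing the basis set, set against B3LYP-D3(BJ)/def2-SVP, B3LYP-D3(BJ)/6-31G(d)//B3LYP-D3(BJ)/def2-SVP lowers the barrier, counted from the reactant at its lowest located minimum, by 1.6 kcal/mol; both barriers are in electronic energy in the gas phase. Moving to another functional, set against B3LYP-D3(BJ)/def2-SVP, M06-2X/def2-TZVP//B3LYP-D3(BJ)/def2-SVP raises the barrier, counted from the reactant at its lowest located minimum, by 8.9 kcal/mol; both barriers are in electronic energy in the gas phase. A third functional is the next stop, and set against B3LYP-D3(BJ)/def2-SVP, ωB97X-D/6-311+G(d,p)//B3LYP-D3(BJ)/def2-SVP raises the barrier, counted from the reactant at its lowest located minimum, by 4.5 kcal/mol; both barriers are in electronic energy in the gas phase.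

Last comes the medium, with two continuum models for each of two solvents. At B3LYP-D3(BJ)/def2-SVP, in electronic energy, a conductor-like polarizable continuum model of acetonitrile in place of the gas phase lowers the barrier, counted from the reactant at its lowest located minimum, by 1.5 kcal/mol. With the other model of that solvent, at B3LYP-D3(BJ)/def2-SVP, in electronic energy, the SMD (solvation model based on density) continuum model of acetonitrile in place of the gas phase moves the barrier, counted from the reactant at its lowest located minimum, by 0.5 kcal/mol: the two values count as about the same. Turning to the second solvent, at B3LYP-D3(BJ)/def2-SVP, in electronic energy, a conductor-like polarizable continuum model of toluene in place of the gas phase moves the barrier, counted from the reactant at its lowest located minimum, by 0.8 kcal/mol: the two values count as about the same. Its other model completes the set: at B3LYP-D3(BJ)/def2-SVP, in electronic energy, the SMD (solvation model based on density) continuum model of toluene in place of the gas phase moves the barrier, counted from the reactant at its lowest located minimum, by 0.1 kcal/mol: the two values count as about the same.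

Where does the step lead? It ends at `[CH2:1]=[CH:2][C@H:9](C)[C@@H:4]([CH:8]=[O:6])c1cccc(F)c1`, where C8 is the aldehyde carbon and C2 and C1 make up a vinyl group. The step has a -12.7 kcal/mol reaction energy at ωB97M-V/def2-TZVP//B3LYP-D3(BJ)/def2-SVP in the gas phase, in electronic energy, between the minima at the two ends of the path. The same step shows a -9.6 kcal/mol reaction energy at B3LYP-D3(BJ)/def2-SVP in the gas phase, in electronic energy, between the minima at the two ends of the path.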